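`CC(C)(C)[CH:6]=[N+:2]=[N-:3].N#CC[C:8]#[CH:4]>>CC(C)(C)[C@@H:6]1[N:2]=[N:3][CH:4]=[C:8]1CC#N`

`[CH2:6]=[N+:2]=[N-:3].N#CC[C:8]#[CH:4]>>N#CC[C:8]1=[CH:4][N:3]=[N:2][CH2:6]1`

The two reactions shown share their class: either one, taken from left to right as drawn, is a 1,3-dipolar cycloaddition of a diazo compound to an alkyne.

One swap separates the two drawings: the tert-butyl member has a tert-butyl group on C6, and the hydrogen member has a hydrogen in that place. On the left-hand side of each stand two molecules. One is the diazo compound, with the chain C6, N2, N3, a formal positive charge on N2 and a formal negative charge on N3; C6 carries one hydrogen beside the tert-butyl group in the tert-butyl member and two hydrogens in the hydrogen member. The other is the same alkyne in both, with a triple bond C8-C4, a hydrogen on C4, and on C8 a methylene carrying a cyano group. On the right-hand side of each stands one molecule, a five-membered ring of C6, N2, N3, C4 and C8. In both members the new bonds are C6-C8 and N3-C4. C6-N2 drops to a single bond, C8-C4 drops to a double bond, and the two formal charges are gone. The changed group sits directly on C6, an atom whose bonds change, on both sides of the reaction. On the right-hand side of the tert-butyl member, C6 is a ring carbon with a tert-butyl group and one hydrogen; in the hydrogen member it is a ring methylene.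

Right-hand side less left-hand side, taken between the separate, relaxed molecules of the two sides: that is either member's reaction energy; reactants and products keep the structures optimised at B3LYP-D3(BJ)/def2-SVP, at whichever level their energy is computed; reaction energies are ranked with their signs, the more negative being the lower, and not ranked at 1.0 kcal/mol or less apart; what is compared throughout is the electronic reaction energy in the gas phase.

The reaction energies at B3LYP/def2-SVP are -49.2 kcal/mol (the tert-butyl member) and -50.9 kcal/mol (the hydrogen member): a difference of 1.7 kcal/mol, and the hydrogen member lies lower.

The tert-butyl member has a reaction energy of -58.3 kcal/mol at B3LYP-D3(BJ)/def2-SVP, the hydrogen member one of -55.9 kcal/mol: a difference of 2.4 kcal/mol, and the tert-butyl member lies lower.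

On paper, the hydrogen member's reaction forwards and the tert-butyl member's backwards add up to an exchange, whose energy is the hydrogen member's reaction energy less the tert-butyl member's.

The tert-butyl member's reaction energy shifts by -9.1 kcal/mol between B3LYP/def2-SVP and B3LYP-D3(BJ)/def2-SVP; the hydrogen member's shifts by -5.0 kcal/mol: the difference goes from -1.7 kcal/mol to +2.4 kcal/mol, a change of 4.1 kcal/mol.

The count for this class covers 329 pairs built from 315 reactions: 0.7 kcal/mol is the median size of a difference's change, 6.8 kcal/mol that of a reaction energy's shift; in eight pairs out of ten the change is 1.7 kcal/mol or less; for the 241 pairs that can be ranked at B3LYP/def2-SVP, the ranking at B3LYP-D3(BJ)/def2-SVP is the same in 218, reversed in 5 and too close to call in 18; this pair is part of that count.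

On a further pair from this class, the difference at B3LYP-D3(BJ)/def2-SVP can be put equal to the one at B3LYP/def2-SVP, a rule that is off by 1.7 kcal/mol or less eight times out of ten; the ranking is kept in 218 of 241 ranked pairs; one reaction energy alone shifts by 6.8 kcal/mol in the median, at least double the 0.7 kcal/mol of a difference; whether either level is right in itself, these counts do not say.

In this pair the difference changes by 4.1 kcal/mol, outside the rule's 1.7 kcal/mol; the ranking is reversed: the hydrogen member lies lower at B3LYP/def2-SVP, the tert-butyl member at B3LYP-D3(BJ)/def2-SVP.

How often such an estimate holds was counted on some computed cases of the class; for further cases it may hold less often.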